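The bonds to be made, and the bonds whose order has to change, are named by the atom labels of `Br[c:3]1[cH:8][cH:6]o[cH:7]1.C[N:2]=[O:5]>>C[N:2]1[C@@H:6]2O[C@@H:7]([C:3](Br)=[CH:8]2)[O:5]1`. As drawn, from left to right, this step is a hetero-Diels-Alder reaction of a diene with a heterodienophile. Two bonds form, C6-N2 and C7-O5, and no bond breaks outright. The diene is the furan ring of `Br[c:3]1[cH:8][cH:6]o[cH:7]1`, and its four carbon atoms run C7, C3, C8, C6 along the chain. C7 and C6 are the two ends of that chain, and each bears one hydrogen and the ring oxygen. C3, an inner carbon, bears the bromine atom, and C8, the other inner carbon, bears one hydrogen. Drawn with localised double bonds, the ring has C3-C7 and C6-C8 as its double bonds, with C8-C3 as the single bond between them. The heterodienophile is nitrosomethane, `C[N:2]=[O:5]`: N2 carries the methyl group, O5 carries no further group, and N2-O5 is its double bond. The nitrogen joins the diene end beside C8, and the oxygen joins the diene end beside C3, the carbon with the bromine. C3-C7 and C6-C8 each drop to a single bond, C8-C3 rises to a double bond, and N2-O5 drops to a single bond. At the saddle point the reacting atoms form a ring of six atoms, and the transition state is exo. New in `C[N:2]1[O:5][C@H:7]2O[C@@H:6]1[CH:8]=[C:3]2Br` is the ring through N2, C6, C8, C3, C7 and O5, with the former furan oxygen now a one-atom bridge between C6 and C7. The bromine atom now stands on an alkene carbon, and N2 bears the methyl group, C6 and O5.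

On geometries from B3LYP-D3(BJ)/def2-SVP throughout: electronic energies in the gas phase, with barriers from the separated molecules. From B3LYP-D3(BJ)/def2-SVP to B3LYP-D3(BJ)/def2-TZVP this step's barrier goes from 16.0 kcal/mol to 19.6 kcal/mol: by +3.6 kcal/mol. Of its class 638 steps are computed alike: for them that move has a median of +3.9 kcal/mol, and eight of ten lie between +3.0 kcal/mol and +4.9 kcal/mol: this step lies inside that span. In eight of ten or more of these steps the class's median, added to the barrier at B3LYP-D3(BJ)/def2-SVP, gave the barrier at B3LYP-D3(BJ)/def2-TZVP to within 1.0 kcal/mol: on a next step of the class computed alike allow for that much. This step's own sum, 19.9 kcal/mol, misses its barrier at B3LYP-D3(BJ)/def2-TZVP by 0.3 kcal/mol: within the allowance.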